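`O=[S@:2]1[CH2:5][CH:4]=[CH:1][C@@H:3](c2ccccc2F)[O:9]1`

Let us start at the board with what the drawing gives us. C3 carries a fluorophenyl group, the ring oxygen O9 and the alkene carbon C1. C5 is a methylene group, bonded to S2 and to the alkene carbon C4. S2 carries an exocyclic oxygen and is also bonded to O9. The ring as drawn has six members: S2, C5, C4, C1, C3 and O9. Here is the step we want to follow: `O=[S@:2]1[CH2:5][CH:4]=[CH:1][C@@H:3](c2ccccc2F)[O:9]1>>O=[S:2]=[O:9].Fc1ccccc1/[CH:3]=[CH:1]/[CH:4]=[CH2:5]`. The step drawn here, read from left to right, is a retro-hetero-Diels-Alder loss of sulfur dioxide from a sultine to a diene.

Two bonds must break, C5-S2 and C3-O9. Along the carbon chain, C4-C1 drops to a single bond. C5-C4 rises to a double bond, and so does C1-C3. O9-S2 rises to a double bond as well, and the sulfur leaves as the dioxide.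

What should we expect from these structures alone? The forecaster thought the benzylic and allylic position of C3 should make C3-O9 the weaker of the two bonds. The fluorophenyl group was thought to lower the barrier by stabilising developing charge or radical character at C3. The forecaster argued that the adduct should be only weakly bound. The forecaster reasoned that adding the dioxide to a diene should be mildly downhill, so the reverse should be mildly uphill. It thought aryl conjugation in the product diene should narrow that gap further.

Before any energy goes on the board, we fix the convention: barriers are counted from the reactant at its lowest located minimum; unless something else is named they are given in electronic energy, in the gas phase, at ωB97M-V/def2-TZVP//B3LYP-D3(BJ)/def2-SVP. The climb to the saddle point comes out as a 19.5 kcal/mol barrier in electronic energy above the reactant at its lowest located minimum at ωB97M-V/def2-TZVP//B3LYP-D3(BJ)/def2-SVP in the gas phase. The blind forecast of 20.0 kcal/mol for the barrier in electronic energy above the reactant at its lowest located minimum at ωB97M-V/def2-TZVP//B3LYP-D3(BJ)/def2-SVP in the gas phase was 0.5 kcal/mol too high, which counts as a hit.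

Now, from where do we count? The minimum at the reactant end of the path is a starting point of its own, and from there the calculation has a 19.5 kcal/mol barrier in electronic energy above the minimum at the reactant end of the path at ωB97M-V/def2-TZVP//B3LYP-D3(BJ)/def2-SVP in the gas phase.

Next we keep the geometries and change the level. With the saddle point and the minima on both sides kept as optimised at B3LYP-D3(BJ)/def2-SVP, the barrier in electronic energy above the reactant at its lowest located minimum in the gas phase comes to 16.3 kcal/mol at B3LYP-D3(BJ)/def2-SVP, 14.5 kcal/mol at B3LYP-D3(BJ)/6-31G(d), 22.0 kcal/mol at M06-2X/6-311+G(d,p), 18.1 kcal/mol at ωB97X-D/def2-TZVP and 19.5 kcal/mol at ωB97M-V/def2-TZVP. We write the offsets beside these values, one level at a time. On the board, set against B3LYP-D3(BJ)/def2-SVP, B3LYP-D3(BJ)/6-31G(d)//B3LYP-D3(BJ)/def2-SVP lowers the barrier, counted from the reactant at its lowest located minimum, by 1.8 kcal/mol, both in electronic energy in the gas phase. Next to that, set against B3LYP-D3(BJ)/def2-SVP, M06-2X/6-311+G(d,p)//B3LYP-D3(BJ)/def2-SVP raises the barrier, counted from the reactant at its lowest located minimum, by 5.7 kcal/mol, both in electronic energy in the gas phase. And for the remaining level, set against B3LYP-D3(BJ)/def2-SVP, ωB97X-D/def2-TZVP//B3LYP-D3(BJ)/def2-SVP raises the barrier, counted from the reactant at its lowest located minimum, by 1.8 kcal/mol, both in electronic energy in the gas phase.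

Solvent goes on the board last. Going from the gas phase to the SMD (solvation model based on density) continuum model of acetonitrile at B3LYP-D3(BJ)/def2-SVP, in electronic energy, moves the barrier, counted from the reactant at its lowest located minimum, by 0.7 kcal/mol, which counts as about the same. We try toluene with two continuum models. With the first, going from the gas phase to a conductor-like polarizable continuum model of toluene at B3LYP-D3(BJ)/def2-SVP, in electronic energy, moves the barrier, counted from the reactant at its lowest located minimum, by 0.6 kcal/mol, which counts as about the same. With the second, going from the gas phase to the SMD (solvation model based on density) continuum model of toluene at B3LYP-D3(BJ)/def2-SVP, in electronic energy, moves the barrier, counted from the reactant at its lowest located minimum, by 0.4 kcal/mol, which counts as about the same.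

Where does the step lead? The calculation finds a reaction energy of 2.7 kcal/mol in electronic energy between the minima at the two ends of the path at ωB97M-V/def2-TZVP//B3LYP-D3(BJ)/def2-SVP in the gas phase. It has a reaction energy of 4.4 kcal/mol in electronic energy between the minima at the two ends of the path at B3LYP-D3(BJ)/def2-SVP in the gas phase. The products show a reaction energy of 5.5 kcal/mol in electronic energy between the separate, relaxed molecules of the two sides at ωB97M-V/def2-TZVP//B3LYP-D3(BJ)/def2-SVP in the gas phase. As for the overall energy, the blind forecast of 5.0 kcal/mol for the reaction energy in electronic energy between the separate, relaxed molecules of the two sides at ωB97M-V/def2-TZVP//B3LYP-D3(BJ)/def2-SVP in the gas phase was 0.5 kcal/mol too low, which counts as a hit.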